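`C=C[C:2]#[N+:7][O-:8].COC(=O)[C:5](OC(C)=O)=[CH2:3]`

I start with what is drawn. C2 carries a vinyl group and is bonded to N7, which is bonded to O8. C5 carries an ester group and an acetoxy group, and C3 is a bare methylene end. Here is the step: `C=C[C:2]#[N+:7][O-:8].COC(=O)[C:5](OC(C)=O)=[CH2:3]>>C=C[C:2]1=[N:7][O:8][C@:5](OC(C)=O)(C(=O)OC)[CH2:3]1`.

The step drawn here, read from left to right, is a 1,3-dipolar cycloaddition of a nitrile oxide to an alkene.

I read the changes off the drawing. C2-C3 and O8-C5 are the new bonds. C3-C5 drops to a single bond. C2-N7 is drawn triple on the left and double on the right. The new ring has five atoms: C2, N7, O8, C5 and C3. In the product, C5 is a stereocentre bearing O8, C3, the ester group and the acetoxy group.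

Now the height of the barrier. The forecaster judged that the vinyl group on C2 would matter little for it. The forecaster expected the two groups on C5 to push it up.

Then the energy of the whole step. The forecaster reasoned that two pi bonds give way to two single bonds in a stable ring, so the step should release a great deal of energy. It thought that the quaternary centre and the lost conjugation of the alkene with the ester would pull that back somewhat.

I need numbers now. What follows is electronic energy at ωB97M-V/def2-TZVP on geometries from B3LYP-D3(BJ)/def2-SVP in the gas phase wherever nothing else is named, with each barrier counted from the separated molecules. The climb comes out as a 10.6 kcal/mol barrier in electronic energy above the separated molecules at ωB97M-V/def2-TZVP//B3LYP-D3(BJ)/def2-SVP in the gas phase. The blind forecast of 12.5 kcal/mol for the barrier in electronic energy above the separated molecules at ωB97M-V/def2-TZVP//B3LYP-D3(BJ)/def2-SVP in the gas phase lies 1.9 kcal/mol over the calculated value and counts as a hit.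

I take the kinds of energy in turn. With the zero-point term I have an 11.4 kcal/mol barrier in electronic energy with zero-point energy above the separated molecules at ωB97M-V/def2-TZVP//B3LYP-D3(BJ)/def2-SVP in the gas phase. Enthalpy comes next, as an 11.0 kcal/mol barrier in enthalpy above the separated molecules at ωB97M-V/def2-TZVP//B3LYP-D3(BJ)/def2-SVP in the gas phase.

The next quantity is the one that enters a rate constant: the cost of reaching the saddle point at a chosen temperature and standard state. The harmonic treatment gives a 24.0 kcal/mol barrier in free energy (harmonic, 1 atm) above the separated molecules at ωB97M-V/def2-TZVP//B3LYP-D3(BJ)/def2-SVP in the gas phase. Treating the low modes after Grimme, I get a 24.9 kcal/mol barrier in free energy (low modes after Grimme, 1 atm) above the separated molecules at ωB97M-V/def2-TZVP//B3LYP-D3(BJ)/def2-SVP in the gas phase. Changing the standard state brings me to a 23.0 kcal/mol barrier in free energy (low modes after Grimme, 1 M) above the separated molecules at ωB97M-V/def2-TZVP//B3LYP-D3(BJ)/def2-SVP in the gas phase. The harmonic counterpart is a 22.1 kcal/mol barrier in free energy (harmonic, 1 M) above the separated molecules at ωB97M-V/def2-TZVP//B3LYP-D3(BJ)/def2-SVP in the gas phase.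

Where does the step lead? The path has a reaction energy in electronic energy between the minima at the two ends of the path at B3LYP-D3(BJ)/def2-SVP in the gas phase that comes to -32.9 kcal/mol. It also has a reaction energy in electronic energy between the minima at the two ends of the path at ωB97M-V/def2-TZVP//B3LYP-D3(BJ)/def2-SVP in the gas phase that comes to -43.5 kcal/mol. The step has a reaction energy in electronic energy between the separate, relaxed molecules of the two sides at ωB97M-V/def2-TZVP//B3LYP-D3(BJ)/def2-SVP in the gas phase that comes to -54.6 kcal/mol. The blind forecast of -41.0 kcal/mol for the reaction energy in electronic energy between the separate, relaxed molecules of the two sides at ωB97M-V/def2-TZVP//B3LYP-D3(BJ)/def2-SVP in the gas phase lies 13.6 kcal/mol over the calculated value.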